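The 4-acetylphenyl member is `CC[C@@:6]1(c2ccc(C(C)=O)cc2)[CH2:9][C:3](=O)[O:8]1>>CC[C:6](c1ccc(C(C)=O)cc1)=[CH2:9].O=[C:3]=[O:8]`, and the cyclopropyl member is `CC[C@@:6]1(C2CC2)[CH2:9][C:3](=O)[O:8]1>>CC[C:6](C1CC1)=[CH2:9].O=[C:3]=[O:8]`. The two reactions drawn here belong to one class: read from left to right, each is a loss of carbon dioxide from a beta-lactone ([2+2] cycloreversion to an alkene).

In both reactions the reactant holds the same four-membered ring. Its atoms are C6, C9, C3 and O8, joined in that order and closed by the bond from O8 back to C6. C9 is a methylene carbon, C3 is a carbonyl carbon whose second oxygen stands outside the ring, O8 is the ring oxygen, and C6 is a quaternary carbon that bears an ethyl group in both members. The bonds that change are shared as well. C9-C3 breaks and C6-O8 breaks, and the ring comes apart into two fragments. No pair of atoms that stood apart in the reactant becomes bonded. C9-C6 rises to a double bond, and O8-C3 rises to a double bond.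

One group differs, and it stands directly on C6, a ring atom and one end of the breaking bond C6-O8. In the 4-acetylphenyl member this group is a benzene ring joined to C6 through one ring carbon, with an acetyl group at the ring position opposite that attachment. The acetyl group holds none of the reacting atoms. The cyclopropyl member carries a three-membered carbon ring in this place. That ring is joined to C6 through one of its carbons. Each reaction gives an alkene in which C6 is double-bonded to the methylene carbon C9 and still bears the ethyl group and the varied group. The second product, common to both, is carbon dioxide, built from C3, O8 and the carbonyl oxygen.

For either member a barrier is the height above the reactant at its lowest located minimum; both media are asked on one set of geometries, optimised in the gas phase; which barrier is the lower is said only for gaps over 1.0 kcal/mol; every barrier below is an electronic energy at B3LYP-D3(BJ)/def2-SVP. The barriers in the gas phase are 32.9 kcal/mol for the 4-acetylphenyl member and 31.4 kcal/mol for the cyclopropyl member; the cyclopropyl member's is the lower by 1.5 kcal/mol. For the 4-acetylphenyl member the barrier in a conductor-like polarizable continuum model of toluene is 29.6 kcal/mol, for the cyclopropyl member it is 27.4 kcal/mol: the two lie 2.2 kcal/mol apart, and the cyclopropyl member has the lower barrier. The change from the gas phase to the conductor-like model of toluene moves the 4-acetylphenyl member's barrier by -3.3 kcal/mol and the cyclopropyl member's by -4.0 kcal/mol; the gap between the two, counted as the cyclopropyl member's barrier less the 4-acetylphenyl member's, changes from -1.5 kcal/mol to -2.2 kcal/mol, by 0.7 kcal/mol. With 196 pairs of 106 reactions of this class counted, barriers move by 2.2 kcal/mol in the median, gaps by 0.8 kcal/mol, each taken without its sign; in eight of ten pairs the gap moves by 1.6 kcal/mol at most; the order that is called in the gas phase, in 151 pairs, stands in the conductor-like model of toluene in 145, is turned round in none and is too close to call in 6; the count holds this pair too. Where a further pair of the class comes in, take the gap in the gas phase as the estimate of the gap in the conductor-like model of toluene, usually to within 1.6 kcal/mol; the barriers themselves move at least twice as far: 2.2 kcal/mol in the median against 0.8 kcal/mol; none of these numbers says how accurate the continuum model is. For this pair the gap's move is 0.7 kcal/mol: within the 1.6 kcal/mol of eight in ten; the order of the two holds, with the cyclopropyl member the lower in the gas phase as in the conductor-like model of toluene.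

How often such an estimate holds was counted on some computed cases of the class; for further cases it may hold less often.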